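Notes to self on the hydroxyl shift with ring closure, `C=N[C:9](=[CH2:4])[C:7](C)(N)[OH:5]>>C=N[C:9]1([OH:5])[CH2:4][C:7]1(C)N`. What the forecaster could see: the two drawn structures, the bonds that change, the method and the medium. What it could not see: any number from the calculation.

Reading the structures myself. In `C=N[C:9](=[CH2:4])[C:7](C)(N)[OH:5]` the carbon C7 carries a methyl group, an amino group and the hydroxyl oxygen O5, and it is joined to C9. C9 bears the imine nitrogen and is doubly bonded to the methylene carbon C4. In `C=N[C:9]1([OH:5])[CH2:4][C:7]1(C)N` the hydroxyl group sits on C9, and C7, C9 and C4 make up a three-membered ring. The bookkeeping: C7-O5 breaks, C9-O5 forms, C7-C4 forms, and C9-C4 drops to a single bond. At the saddle point the reacting atoms C7, O5, C9 and C4 form a ring of four atoms.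

Now the forecast. The forecaster pictured a shift of the hydroxyl group coupled to the ring closure. The forecaster thought the small cyclic arrangement would be geometrically demanding. The forecaster reasoned that the amino group on C7 could support positive character there as the carbon-oxygen bond stretches, and that the methyl group would add some help. It reasoned that the imine nitrogen should make C9 a better landing place for the oxygen, but that it should also make C4 a weaker partner for C7. In the forecaster's view the groups would help only in part. Closing a three-membered ring while giving up a strong carbon-oxygen single bond, with no acid or base at hand, was expected to cost a great deal of energy. For the geometry, the forecaster expected the new carbon-carbon bond and the leaving carbon-oxygen bond to stand at a like, midway point, and it expected a transition state balanced between the two ends.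

On to the computed geometry, starting with the leaving bond. The optimised reactant has a C7-O5 distance of 1.43 Å at the reactant end of the path, and the saddle point has a C7-O5 distance of 2.31 Å at the transition state. The forecast of 2.00 Å for C7-O5 came out 0.31 Å too short. The ring-closing bond comes next: the saddle point shows a C7-C4 distance of 2.40 Å, against a C7-C4 distance of 1.52 Å at the product end of the path. For this distance, the blind forecast of 2.05 Å for C7-C4 at the transition state came out 0.35 Å too short. The oxygen's new bond completes the set, and C9-O5 at the transition state, 1.74 Å, is shorter than C7-O5, 2.31 Å.

How far has each bond come? A convention to fix beforehand: by bond order is meant the Wiberg bond order in the IAO basis, by charge the IAO charge, at B3LYP-D3(BJ)/def2-SVP. In the calculation C7-O5 has made 89% of its change in bond order at the transition state, while C9-O5 has made 47% of its change in bond order. C7-C4 has made 13% of its change in bond order. The guess of a like, midway point for the leaving and ring-closing bonds does not hold: C7-O5 is well past midway and C7-C4 well short of it. On average the three forming and breaking bonds stand at 50% of their change in bond order. Where the saddle point lies on the path: the blind forecast that the transition state would be central holds: the saddle point is central.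

Energy to finish, with the convention noted once: energies are given in electronic energy at ωB97M-V/def2-TZVP//B3LYP-D3(BJ)/def2-SVP in the gas phase, unless something else is named, and a barrier is counted from the minimum at the reactant end of the path. The product side comes out with an 8.6 kcal/mol reaction energy in electronic energy between the minima at the two ends of the path at ωB97M-V/def2-TZVP//B3LYP-D3(BJ)/def2-SVP in the gas phase. The calculation finds a 60.9 kcal/mol barrier in electronic energy above the minimum at the reactant end of the path at ωB97M-V/def2-TZVP//B3LYP-D3(BJ)/def2-SVP in the gas phase. As to that climb, the blind forecast of 52.0 kcal/mol for the barrier in electronic energy above the minimum at the reactant end of the path at ωB97M-V/def2-TZVP//B3LYP-D3(BJ)/def2-SVP in the gas phase came out 8.9 kcal/mol too low.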